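Frontier orbitals open these notes, and the two molecules need names for that: partner A is `O=C([C:8]#[N+:5][S-:2])C(F)(F)F`, which bears S2, N5 and C8, and partner B is `[O:4]=[CH:9]c1cccs1`, which bears O4 and C9. Partner A has the HOMO of partner A at -7.2 eV at B3LYP-D3(BJ)/def2-SVP and the LUMO of partner A at -3.6 eV at B3LYP-D3(BJ)/def2-SVP. Partner B has the HOMO of partner B at -7.1 eV at B3LYP-D3(BJ)/def2-SVP and the LUMO of partner B at -2.1 eV at B3LYP-D3(BJ)/def2-SVP. Crossing the two pairs, the gap from the HOMO of partner B to the LUMO of partner A at B3LYP-D3(BJ)/def2-SVP, 3.5 eV, is smaller than the gap from the HOMO of partner A to the LUMO of partner B at B3LYP-D3(BJ)/def2-SVP, 5.1 eV.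

Now the drawing: `O=C(C(F)(F)F)[C:8]#[N+:5][S-:2].c1csc([CH:9]=[O:4])c1>>O=C(C(F)(F)F)[C:8]1=[N:5][S:2][O:4][C@H:9]1c1cccs1`. As drawn, from left to right, this step is a 1,3-dipolar cycloaddition of a nitrile sulfide to a carbonyl group. This way round is computed here as a rival to the other one; whether partners of these two kinds take it in an experiment is not said here.

What can I read off the structures? In partner A, C8 is triple-bonded to N5, which carries a positive formal charge, and the terminal S2 carries a negative one. C8 also bears a carbonyl group, and that carbonyl carries the trifluoromethyl group. In partner B, C9 is an aldehyde carbon on a thiophene ring, double-bonded to O4. Two bonds form, C8-C9 and S2-O4, and no bond breaks as drawn. C8-N5 ends up double, and C9-O4 drops to a single bond. The product is a five-membered ring.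

Open questions: how long are the new bonds at the transition state, how far has each come, and what does it cost to bend each partner?

For the bookkeeping, bond orders are Wiberg bond orders in the IAO basis and charges are IAO charges, at B3LYP-D3(BJ)/def2-SVP. The optimised transition state has lengths of 1.92 Å for C8-C9 and 2.45 Å for S2-O4 at the transition state. For comparison, the path ends with C8-C9 measuring 1.54 Å at the product end of the path and S2-O4 measuring 1.71 Å.

Which new bond has come further? C8-C9 is further along than S2-O4 at the transition state, with a C8-C9 bond order of 0.46 at the transition state and an S2-O4 bond order of 0.27. In terms of progress, C8-C9 has covered 49% of the way to its product bond order, and S2-O4 has covered 32% of the way to its product bond order. The calculation also has a synchronicity of 0.80 at the transition state. On the two multiple bonds, the saddle point shows a C8-N5 bond order of 1.90 at the transition state and a C9-O4 bond order of 1.46. Where does this point lie on the path? The transition state is central, and the path runs in one stage.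

What about the charges on the atoms of S2-O4? The path starts with S2 with a charge of 0.09 e at the reactant end of the path and reaches S2 with a charge of 0.33 e at the transition state. For the oxygen, the start has O4 with a charge of -0.40 e at the reactant end of the path and the saddle point has O4 with a charge of -0.45 e at the transition state.

Now energies, and a convention: what follows is electronic energy at ωB97M-V/def2-TZVP on geometries from B3LYP-D3(BJ)/def2-SVP in the gas phase wherever nothing else is named, with each barrier counted from the complex of the two partners. What does the bending cost? Here, the electronic distortion energy of partner B at B3LYP-D3(BJ)/def2-SVP in the gas phase, 9.8 kcal/mol, is smaller than that of partner A, 23.4 kcal/mol. Against that stands an electronic interaction energy of -22.5 kcal/mol between the two distorted partners at the transition state at B3LYP-D3(BJ)/def2-SVP in the gas phase.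

How high is the step? The calculation gives a barrier of 20.3 kcal/mol in electronic energy above the complex of the two partners at ωB97M-V/def2-TZVP//B3LYP-D3(BJ)/def2-SVP in the gas phase. Where does it end? Last comes a reaction energy of -24.2 kcal/mol in electronic energy between the minima at the two ends of the path at ωB97M-V/def2-TZVP//B3LYP-D3(BJ)/def2-SVP in the gas phase.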